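The case under discussion is a single step, drawn as `CC(C)(C)[CH:5]=[N+:4]=[N-:6].COC(=O)[C:8]#[C:3]C(F)(F)F>>COC(=O)[C:8]1=[C:3](C(F)(F)F)[C@@H:5](C(C)(C)C)[N:4]=[N:6]1`. The step drawn here, read from left to right, is a 1,3-dipolar cycloaddition of a diazo compound to an alkyne.

The reacting carbon of the diazo compound, C5, bears a tert-butyl group and one hydrogen, and it stands at one end of the three-atom chain C5, N4, N6. In that chain N4 carries the formal positive charge and N6 the formal negative charge. The alkyne has a different group at each end of its triple bond: C3 bears the trifluoromethyl group, and C8 bears the methyl ester group, attached through its carbonyl carbon. Neither alkyne carbon bears a hydrogen.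

Each end of the three-atom chain meets one end of the triple bond. Two bonds form. C5-C3 joins the carbon bearing the tert-butyl group to the carbon bearing the trifluoromethyl group, and N6-C8 joins the terminal nitrogen to the carbon bearing the ester group. The drawing specifies this pairing of the ends and no other. No bond breaks outright. C5-N4 drops to a single bond, and C3-C8, a triple bond in the alkyne, is a double bond in the product.

The product is one neutral molecule with a five-membered ring of C5, N4, N6, C8 and C3, and it has no formal charges. C5 is now a saturated ring carbon, drawn with one defined configuration.

The two reaction energies told here are taken between the separate, relaxed molecules of the two sides, as the product side's energy less the reactant side's; the geometries, the harmonic frequencies and the energies all come from one level, B3LYP-D3(BJ)/def2-SVP in the gas phase; in this class two molecules become one; each species counts as an ideal gas at 1 atm, 298.15 K. For this step the calculation gives a reaction energy of -61.9 kcal/mol in electronic energy and of -40.7 kcal/mol in free energy: its correction is +21.2 kcal/mol. Two molecules end as one, so free motion has turned into vibration: the entropy term alone comes to +18.2 kcal/mol; the rest of the correction, +3.0 kcal/mol, is zero-point energy and thermal enthalpy. Across all classes, over 22,021 computed steps in which two molecules become one (none larger than 28 non-hydrogen atoms), the corrections have their median at +18.1 kcal/mol; +16.1 kcal/mol to +19.7 kcal/mol holds four in five; for a step whose class is not counted, that gives: electronic reaction energy plus 18.1 kcal/mol, margin 2.0 kcal/mol. That count is mostly of cycloadditions, though, and a whole class of any kind can lie outside its margin, often at about 15 kcal/mol. In this one class 479 steps are counted: median correction +17.6 kcal/mol, four fifths of them between +15.8 kcal/mol and +19.3 kcal/mol; this step's own correction lies over that range. With the class known, add 17.6 kcal/mol to a further step's electronic reaction energy to get the one in free energy, with a margin of 1.8 kcal/mol, that range's farthest reach from its median; such a margin covers the correction alone and says nothing of how accurate either reaction energy is. On this step, by the count of molecules alone, -61.9 kcal/mol plus 18.1 kcal/mol gives -43.8 kcal/mol, 3.1 kcal/mol from the computed -40.7 kcal/mol: outside the count's margin of 2.0 kcal/mol. Worked with the class's median, -61.9 kcal/mol plus 17.6 kcal/mol comes to -44.3 kcal/mol, 3.6 kcal/mol from the computed -40.7 kcal/mol, outside the class's margin of 1.8 kcal/mol; the nearer estimate is the coarser one.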